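Look at what you have on the board before anyone computes anything. `[CH2:9]=[N+:1]=[N-:7]` is a chain of three heavy atoms: the methylene end C9, the central nitrogen N1 and the terminal nitrogen N7. `CC(=O)O[C:2]1=[CH:3]CCC1` is a five-membered ring of carbons with one double bond, between C2 and C3. Now look at the two ends of that double bond. C2 carries the acetoxy group and has no hydrogen. C3 carries a single hydrogen. The ends of the chain are different atoms and the ends of the double bond are differently substituted, so what do you have to decide? Which end of the chain goes to which carbon. How many ways are there? Two.

Take one way: `[CH2:9]=[N+:1]=[N-:7].CC(=O)O[C:2]1=[CH:3]CCC1>>CC(=O)O[C@:2]12CCC[C@H:3]1[CH2:9][N:1]=[N:7]2`. Here C9-C3 forms and N7-C2 forms, and the acetoxy-bearing carbon ends up bonded to nitrogen, in `CC(=O)O[C@]12CCC[C@H]1CN=N2`. Now the other way: `[CH2:9]=[N+:1]=[N-:7].CC(=O)O[C:2]1=[CH:3]CCC1>>CC(=O)O[C@@:2]12CCC[C@@H:3]1[N:7]=[N:1][CH2:9]2`. Here C9-C2 forms and N7-C3 forms, and the acetoxy-bearing carbon ends up bonded to carbon, in `CC(=O)O[C@@:2]12CCC[C@@H:3]1[N:7]=[N:1][CH2:9]2`. On both paths C2-C3 drops to a single bond and C9-N1 drops to a single bond. At each transition state the reacting atoms form a ring of five atoms. The atoms are the same; the pairings differ.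

That leaves you three open questions. How far have the two new bonds come at each transition state? How evenly have they come? And how high is each barrier?

Before we measure progress, fix the yardstick: the bond orders are of Wiberg's kind, in the IAO basis, at B3LYP-D3(BJ)/def2-SVP. Begin with the acetoxy-bearing carbon at nitrogen path, where C9 meets C3 and N7 meets C2. The optimised saddle point has C9-C3 at 2.23 Å and N7-C2 at 2.35 Å at the transition state of the acetoxy-bearing carbon at nitrogen path. And how far have these bonds travelled? The two forming bonds have made 31% of their change in bond order on average.

Now cross the pairing. On the acetoxy-bearing carbon at carbon path, the methylene end C9 meets C2 and N7 meets C3. Here the computed structure has C9-C2 at 2.26 Å and N7-C3 at 2.30 Å at the transition state of the acetoxy-bearing carbon at carbon path. Again, how far? The two forming bonds have made 32% of their change in bond order on average.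

How high are the two barriers, then? Fix the convention for every energy that comes: energies are given in electronic energy at ωB97M-V/def2-TZVP//B3LYP-D3(BJ)/def2-SVP in the gas phase, unless something else is named, and a barrier is counted from the separated molecules. Setting the two paths next to each other, from the acetoxy-bearing carbon at carbon path to the acetoxy-bearing carbon at nitrogen path the barrier in electronic energy above the separated molecules at ωB97M-V/def2-TZVP//B3LYP-D3(BJ)/def2-SVP in the gas phase goes down by 1.3 kcal/mol, from 16.4 kcal/mol to 15.1 kcal/mol. And the fork itself? The acetoxy-bearing carbon at nitrogen path is favoured over the acetoxy-bearing carbon at carbon path, of the paths computed.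

What sets the two saddle points apart? Start with where they stand along the reaction: the transition state is early in both paths. Next comes your second question, how evenly the two forming bonds have come. The synchronicity at the transition state of the acetoxy-bearing carbon at nitrogen path, 0.85, is smaller than that at the transition state of the acetoxy-bearing carbon at carbon path, 0.92. And within the acetoxy-bearing carbon at carbon path, what of its two new bonds? C9-C2 and N7-C3 are about equally far along at the transition state of the acetoxy-bearing carbon at carbon path.

Now leave the saddle points and turn to the two fused products you drew at the start. The reaction energy in electronic energy between the separate, relaxed molecules of the two sides at ωB97M-V/def2-TZVP//B3LYP-D3(BJ)/def2-SVP in the gas phase on the acetoxy-bearing carbon at nitrogen path, -44.7 kcal/mol, is lower than that on the acetoxy-bearing carbon at carbon path, -43.1 kcal/mol. Finally, you can set the barriers beside those from the method that produced the geometries: the barrier in electronic energy above the separated molecules at B3LYP-D3(BJ)/def2-SVP in the gas phase on the acetoxy-bearing carbon at nitrogen path, 11.3 kcal/mol, is lower than that on the acetoxy-bearing carbon at carbon path, 13.0 kcal/mol.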